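`C[CH:1](O)[O:2][C:9](=O)O`

Start with the groups: C1 carries a methyl group, a hydroxyl group and the hydrogen H1, and its fourth bond goes to O2, while C9 on the far side of O2 carries a hydroxyl group and a doubly bonded oxygen. The reaction as drawn: `C[CH:1](O)[O:2][C:9](=O)O>>C[C:1](O)=[O:2].O=[CH:9]O`. In this step a carbon-hydrogen bond forms, a carbon-hydrogen bond breaks, a carbon-oxygen bond breaks and a carbon-oxygen single bond becomes a double bond; the steps of its class, steps that start from one molecule, taken from two public data sets and computed anew, all share this pattern of bonds between the same elements. Of a structure only the changing bonds, and which of them have an atom in common, decide on membership; 9 non-hydrogen atoms is the largest member's size. The reactant, `C[CH:1](O)[O:2][C:9](=O)O`, is one neutral open-chain molecule, a half ester of carbonic acid: C9 is the carbonate carbon and O2 the ester oxygen. C1 bears two oxygens, and C9 bears three, O2 among them. H1 is the one hydrogen on C1, and C9 starts with no hydrogen at all. The only link between C1 and C9 is O2, and H1 crosses between those two carbons: C1-H1 breaks and C9-H1 forms. O2 parts from the carbonate carbon: C9-O2 breaks, and C1-O2 rises to a double bond. At the saddle point C1, O2, C9 and H1 stand in a ring of four atoms. The one molecule comes apart into two: acetic acid, `C[C:1](=[O:2])O`, where C1 now bears O2 as its carbonyl oxygen, and formic acid, `O=[CH:9]O`, where C9 now bears the former H1. Gas phase, electronic energies, barriers from the minimum at the reactant end of the path; the geometries come from B3LYP-D3(BJ)/def2-SVP. From M06-2X/def2-TZVP to ωB97M-V/def2-TZVP this step's barrier goes from 78.6 kcal/mol to 75.9 kcal/mol: by -2.7 kcal/mol. The class's own record, 64 steps computed alike: a median move of -2.3 kcal/mol, eight of ten from -2.9 kcal/mol to -1.5 kcal/mol: this step lies inside that span. What carries over to a next step computed alike is the barrier at M06-2X/def2-TZVP plus the class's median, with an allowance of 0.8 kcal/mol, as an estimate of the barrier at ωB97M-V/def2-TZVP: eight of ten or more of the counted steps lay inside. Taken as it is, this step's barrier at M06-2X/def2-TZVP misses the one at ωB97M-V/def2-TZVP by 2.7 kcal/mol; with the median added the sum reads 76.3 kcal/mol and misses by 0.4 kcal/mol: within the allowance. This step belongs to the 64 steps counted.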